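On seeing `[CH2:7]=[C:1](F)[CH2:2][O:6][C:9](=[CH2:4])OC` and `[CH2:2]=[C:1](F)[CH2:7][CH2:4][C:9](=[O:6])OC`, the forecaster thought of a shift around six atoms in which an enol ether would end as a carbonyl group. The forecaster reasoned that this conversion should release a good deal of energy. It reasoned further that the methoxy group on C9 should stabilise positive character growing at C9 as O6 pulls away from C2. The forecaster expected this to polarise the saddle point, with O6-C2 expected to be fairly stretched and C4-C7 expected to be still long. The forecaster argued that the same donor should bring the barrier beneath that of an allyl vinyl ether without substituents. The fluorine on C1 was thought to matter only slightly, since the forecaster judged that it stands at neither bond-making end. From the driving force and the donor the forecaster concluded that the transition state should come early.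

What can be read off the drawing without any of this? In `CO[C:9]([O:6][CH2:2][C:1](F)=[CH2:7])=[CH2:4]` the atoms C4, C9, O6, C2, C1 and C7 follow one another in a chain. C4-C7 forms and O6-C2 breaks. C9-O6 rises to a double bond and C2-C1 rises to a double bond. C4-C9 drops to a single bond and C1-C7 drops to a single bond. At the transition state the reacting atoms form a ring of six atoms, in a chair shape.

The first thing that has to be known is how close the two carbon ends have come. The optimised saddle point has C4-C7 measuring 2.45 Å at the transition state, against C4-C7 measuring 1.54 Å at the product end of the path. The blind forecast of 2.25 Å for C4-C7 at the transition state was 0.20 Å too short.

And how much has the carbon-oxygen bond stretched? It starts as O6-C2 measuring 1.43 Å at the reactant end of the path, and the saddle point shows O6-C2 measuring 1.84 Å at the transition state. For this distance, the forecast of 1.95 Å for O6-C2 was 0.11 Å too long, which counts as a hit.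

Lengths alone do not say how much bonding is left, and a second measure is needed. A word on that measure: the bond orders are of Wiberg's kind, in the IAO basis and the charges are IAO charges, at B3LYP-D3(BJ)/def2-SVP. The calculation finds a bond order of 0.26 for C4-C7 at the transition state and a bond order of 0.50 for O6-C2. The four bonds that only change their order can be asked the same question. Here stand a bond order of 1.31 for C9-O6 and a bond order of 1.28 for C2-C1, then a bond order of 1.50 for C4-C9 and a bond order of 1.57 for C1-C7.

Which of the two main bonds has gone further? C4-C7 has made 26% of its change in bond order, and O6-C2 has made 46% of its change in bond order. Along the path C4-C7 lags behind O6-C2, and along the path the bonds change in one stage. The evenness of the six changes comes out as a synchronicity of 0.72 at the transition state.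

Where on the way from reactant to product does the saddle point then stand? The two forming and breaking bonds have made 36% of their change in bond order on average at the transition state. On the position, the blind forecast that the transition state would be early holds: this is an early transition state.

What do the atoms at the breaking bond carry? The oxygen goes from O6 with a charge of -0.36 e at the reactant end of the path to O6 with a charge of -0.43 e at the transition state. Its partner goes from C2 with a charge of -0.06 e at the reactant end of the path to C2 with a charge of -0.15 e at the transition state.

Only the energies remain, and they need a convention: what follows is free energy (harmonic, 1 atm) at ωB97M-V/def2-TZVP on geometries from B3LYP-D3(BJ)/def2-SVP in the gas phase wherever nothing else is named, with each barrier counted from the reactant at its lowest located minimum. How does the product side compare with the reactant? The computed answer is a reaction energy in free energy (harmonic, 1 atm) between the separate, relaxed molecules of the two sides at ωB97M-V/def2-TZVP//B3LYP-D3(BJ)/def2-SVP in the gas phase that comes to -38.7 kcal/mol. How high is the climb to the chair? The reaction has to pass a 26.2 kcal/mol barrier in free energy (harmonic, 1 atm) above the reactant at its lowest located minimum at ωB97M-V/def2-TZVP//B3LYP-D3(BJ)/def2-SVP in the gas phase. The blind forecast of 26.5 kcal/mol for the barrier in free energy (harmonic, 1 atm) above the reactant at its lowest located minimum at ωB97M-V/def2-TZVP//B3LYP-D3(BJ)/def2-SVP in the gas phase was 0.3 kcal/mol too high, which counts as a hit.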